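Bonds to make and break in `O=[C:6]=[C:2](F)F.COC(=O)[C:7]#[C:3]C(F)(F)F>>COC(=O)[C:7]1=[C:3](C(F)(F)F)[C:2](F)(F)[C:6]1=O`: C2-C3 and C6-C7 form, and nothing breaks as drawn. Two further bonds change on the way across. C2-C6, drawn double in `O=[C:6]=[C:2](F)F`, drops to a single bond. C7-C3, drawn triple in `COC(=O)[C:7]#[C:3]C(F)(F)F`, ends as a double bond. Who carries what, so I don't mix it up later: C2 has the two fluorines, C6 has the oxygen, C3 has the trifluoromethyl group and C7 has the ester group. Reading round the product from C6: C6 to C7, C7 to C3, C3 to C2, C2 back to C6. The drawn product holds a four-membered ring.

The step drawn here, read from left to right, is a [2+2] cycloaddition of a ketene with an alkyne to a cyclobutenone.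

The saddle point and the minima on both sides were optimised at B3LYP-D3(BJ)/def2-SVP in the gas phase. Every other level in these notes is a single point on those geometries. So, three things to pin down. How high is the barrier at the optimisation level? What do the two single points give for it? How large is each shift against the optimisation level?

Convention for these notes: unless something else is named, an energy here is an electronic energy at B3LYP-D3(BJ)/def2-SVP in the gas phase and a barrier is counted from the separated molecules. For the climb from the two molecules to the saddle point, the calculation gives a 7.5 kcal/mol barrier in electronic energy above the separated molecules at B3LYP-D3(BJ)/def2-SVP in the gas phase. The first single point yields a 14.0 kcal/mol barrier in electronic energy above the separated molecules at M06-2X/def2-TZVP//B3LYP-D3(BJ)/def2-SVP in the gas phase. The second single point returns a 14.8 kcal/mol barrier in electronic energy above the separated molecules at ωB97X-D/def2-TZVP//B3LYP-D3(BJ)/def2-SVP in the gas phase.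

Now the product side, `COC(=O)C1=C(C(F)(F)F)C(F)(F)C1=O` against the two starting molecules. The optimisation level has a reaction energy that comes to -73.4 kcal/mol in electronic energy between the separate, relaxed molecules of the two sides at B3LYP-D3(BJ)/def2-SVP in the gas phase. The first single point has a reaction energy that comes to -69.2 kcal/mol in electronic energy between the separate, relaxed molecules of the two sides at M06-2X/def2-TZVP//B3LYP-D3(BJ)/def2-SVP in the gas phase. The second single point has a reaction energy that comes to -72.4 kcal/mol in electronic energy between the separate, relaxed molecules of the two sides at ωB97X-D/def2-TZVP//B3LYP-D3(BJ)/def2-SVP in the gas phase.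

Back to the barrier for the last question, with the levels in the same order. For the first single point, going from B3LYP-D3(BJ)/def2-SVP to M06-2X/def2-TZVP//B3LYP-D3(BJ)/def2-SVP, in electronic energy in the gas phase, raises the barrier, counted from the separated molecules, by 6.5 kcal/mol. And for the second, going from B3LYP-D3(BJ)/def2-SVP to ωB97X-D/def2-TZVP//B3LYP-D3(BJ)/def2-SVP, in electronic energy in the gas phase, raises the barrier, counted from the separated molecules, by 7.3 kcal/mol.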